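What the forecaster could see were the structures, the bonds that change, the level, the medium and the questions asked. It could see no number of the calculation: no energy, no distance and no bond order. This discussion keeps those two kinds of knowledge apart and begins with the structures alone.

The step as drawn is `CC[C:5]#[N+:2][O-:9].C/[CH:3]=[CH:4]/Cl>>CC[C:5]1=[N:2][O:9][C@@H:3](C)[C@@H:4]1Cl`. As drawn, from left to right, this step is a 1,3-dipolar cycloaddition of a nitrile oxide to an alkene. Partner A is `CC[C:5]#[N+:2][O-:9]`, which bears N2, C5 and O9, and partner B is `C/[CH:3]=[CH:4]/Cl`, which bears C3 and C4. Partner A carries an ethyl group on C5, and O9 stands on N2. Partner B carries a methyl group on C3 and a chlorine on C4. Two bonds form, C5-C4 and O9-C3, and a five-membered ring closes through C5, N2, O9, C3 and C4. C4-C3 drops to a single bond, and C5-N2 is drawn as a double bond in the product.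

The forecaster judged the ethyl group on C5 to be a weak donor. It judged the methyl on C3 and the chlorine on C4 to be mild perturbations of the double bond. The forecaster concluded that no strong push-pull pairing would operate. The barrier should be typical of a plain nitrile oxide addition to a disubstituted alkene, with a small extra cost expected for substitution at both alkene carbons. The forecaster reasoned that C5 would have the larger orbital coefficient and would engage first, while the oxygen end would lag. The chlorine on C4 was thought to help the C5-C4 contact. The methyl on C3 was thought to make that carbon a reasonable partner for O9, but the forecaster thought that O9-C3 would still form later. The forecaster expected a C5-C4 contact at the saddle point shorter than the O9-C3 contact. The forecaster reasoned that a strongly exothermic step with long forming bonds should place the transition state early on the path.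

The calculation can now be taken point by point, beginning with the form of the path. The path has a single stage. The optimised structure of the saddle point shows a C5-C4 distance of 2.18 Å at the transition state, and the forecast of 2.18 Å for C5-C4 came out exactly right, which counts as a hit. For the carbon-oxygen contact it shows an O9-C3 distance of 2.30 Å, and the forecast of 2.40 Å for O9-C3 came out 0.10 Å too long, which counts as a hit. The path then arrives at a C5-C4 distance of 1.50 Å at the product end of the path and an O9-C3 distance of 1.45 Å.

Distances alone leave open how far the bonding has come. The charges are IAO charges and the bond orders are of Wiberg's kind, in the IAO basis, at B3LYP-D3(BJ)/def2-SVP. The two new contacts carry a bond order of 0.31 for C5-C4 at the transition state and a bond order of 0.23 for O9-C3. The bonds already present in the partners carry a bond order of 2.12 for C5-N2, a bond order of 1.60 for C4-C3 and a bond order of 1.38 for N2-O9. C5-C4 has made 31% of its change in bond order, and O9-C3 has made 25% of its change in bond order. The two forming bonds have made 28% of their change in bond order on average, with a synchronicity of 0.90 at the transition state. On its place along the path, the blind forecast that the transition state would be early holds: the saddle point is early.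

The energies remain. Energies are given in electronic energy at ωB97M-V/def2-TZVP//B3LYP-D3(BJ)/def2-SVP in the gas phase and a barrier is counted from the separated molecules, unless something else is named. The step as a whole has a reaction energy of -49.8 kcal/mol in electronic energy between the separate, relaxed molecules of the two sides at ωB97M-V/def2-TZVP//B3LYP-D3(BJ)/def2-SVP in the gas phase. On the frontier orbitals, the gap from the HOMO of partner A to the LUMO of partner B at B3LYP-D3(BJ)/def2-SVP, 6.9 eV, is smaller than the gap from the HOMO of partner B to the LUMO of partner A at B3LYP-D3(BJ)/def2-SVP, 7.3 eV. The cost of bringing the partners into their saddle-point shapes divides unevenly: the electronic distortion energy of partner A at B3LYP-D3(BJ)/def2-SVP in the gas phase, 19.4 kcal/mol, is larger than that of partner B, 6.0 kcal/mol. The 19.4 kcal/mol of electronic energy to distort partner A, the 6.0 kcal/mol of electronic energy to distort partner B and the electronic interaction energy of -15.7 kcal/mol between them add up to the barrier of 9.7 kcal/mol in electronic energy above the separated molecules at B3LYP-D3(BJ)/def2-SVP in the gas phase. The step carries a 14.4 kcal/mol barrier in electronic energy above the separated molecules at ωB97M-V/def2-TZVP//B3LYP-D3(BJ)/def2-SVP in the gas phase. The blind forecast of 12.5 kcal/mol for the barrier in electronic energy above the separated molecules at ωB97M-V/def2-TZVP//B3LYP-D3(BJ)/def2-SVP in the gas phase came out 1.9 kcal/mol too low, which counts as a hit.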